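Which bonds change in the step `CC/[N:4]=[C:7](\CC(=O)OC)[N:2](C)[C:1](C)=O>>CC[N:4](/[C:7](CC(=O)OC)=[N:2]/C)[C:1](C)=O`, and what stands at the reacting atoms?

As drawn, from left to right, this step is a 1,3-shift of an acyl group between the two nitrogens of an amidine.

The bond C1-N4 has to be made and the bond C1-N2 has to be broken. In the reactant the amidine carbon C7 is double-bonded to N4 and single-bonded to N2, and it carries a methylene group that bears the methyl ester. N4 carries an ethyl group. N2 carries a methyl group and the acetyl group, whose carbonyl carbon is C1. C1 also carries its own methyl group and the carbonyl oxygen. C1 passes from N2 to N4. N2-C7 rises to a double bond, and C7-N4 drops to a single bond. In the product N4 has three carbon neighbours: C1, C7 and the first carbon of the ethyl group. N2 has two carbon neighbours: C7 and the carbon of its methyl group.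

One level serves throughout, B3LYP-D3(BJ)/def2-SVP, and the energies are electronic; nothing was optimised in a solvent model: the gas-phase geometries are kept, and the energy in such a model is computed on them as they are; the zero of every barrier is the reactant at its lowest located minimum. This step's barrier is 33.0 kcal/mol in the gas phase and 30.2 kcal/mol in a conductor-like polarizable continuum model of acetonitrile; the shift with the change of medium is -2.8 kcal/mol. Among the steps counted for the class, 86 in all, the same change of medium shifts the barrier by -2.1 kcal/mol in the median, and by -3.8 kcal/mol to -0.8 kcal/mol in eight of ten; this step is one of the counted; it lies within that span. When a further step of the class is taken up, the barrier in the gas phase less 2.1 kcal/mol serves as the estimate of the one in the conductor-like model of acetonitrile, plus or minus 1.7 kcal/mol (so far does the span reach from its median); that margin is on the change of medium alone; more than half of the median shift is margin here (1.7 kcal/mol of 2.1 kcal/mol): the direction carries to a further step, the size much less so. On the present step 33.0 kcal/mol less 2.1 kcal/mol comes out at 30.9 kcal/mol; computed in the conductor-like model of acetonitrile, the barrier is 30.2 kcal/mol; the gap, 0.7 kcal/mol, lies inside the margin; without the 2.1 kcal/mol of the rule the gap is 2.8 kcal/mol.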